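Look at what the forecaster had in hand for this case: the structures, the bonds that change and the question, with not one number from the calculation. You start from the same place, so take the reaction as drawn: `N#CC[N:5]=[N+:7]=[N-:9].CC(=O)OCC[C:1]#[CH:2]>>CC(=O)OCC[c:1]1[n:5](CC#N)[n:7][n:9][cH:2]1`. As drawn, from left to right, this step is a 1,3-dipolar cycloaddition of an azide to an alkyne. Partner A is `N#CC[N:5]=[N+:7]=[N-:9]`, which bears N5, N7 and N9, and partner B is `[CH:2]#[C:1]CCOC(C)=O`, which bears C1 and C2.

Now read the labels with care. N5 bears a methylene group that carries the cyano group, and N9 is the terminal nitrogen of the azide. C1 bears the chain that ends in the ester group, and C2 is the terminal alkyne carbon. Two bonds form, N5-C1 and N9-C2. The product contains a five-membered ring.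

What would you reason from there? The forecaster reasoned that neither partner was strongly activated. It thought the cyano group would pull electron density from the azide and lower the barrier slightly. The forecaster judged the ester group to be a spectator. The forecaster argued that the azide would have to bend and that the triple bond would have to distort. From that the forecaster guessed a figure for the barrier.

And the two new bonds? The forecaster mistook N9 for the more nucleophilic nitrogen, which in an azide is the substituted one, here N5. It expected N9-C2 to be the shorter and further advanced of the two forming bonds at the transition state, with N5-C1 trailing between the two substituted atoms. The forecaster guessed a length for each. The forecaster reasoned that a strongly exothermic step with distortion of both partners should have a central transition state.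

Now to the calculation, and first to a convention: unless the sentence names something else, read every energy as enthalpy at ωB97M-V/def2-TZVP on geometries from B3LYP-D3(BJ)/def2-SVP in the gas phase and every barrier as measured from the complex of the two partners. Does the path stop anywhere on its way across? The path runs in one stage. How high is the climb? From the separated molecules the calculation gives a 7.9 kcal/mol barrier above the separated molecules, in electronic energy at B3LYP-D3(BJ)/def2-SVP in the gas phase. From the complex, the figure to look at is a 22.3 kcal/mol barrier above the complex of the two partners, in enthalpy at ωB97M-V/def2-TZVP//B3LYP-D3(BJ)/def2-SVP in the gas phase. The blind forecast of 26.0 kcal/mol for the barrier in enthalpy above the complex of the two partners at ωB97M-V/def2-TZVP//B3LYP-D3(BJ)/def2-SVP in the gas phase proved 3.7 kcal/mol too high. And where does the path end? The calculation reports a -65.4 kcal/mol reaction energy between the minima at the two ends of the path, in enthalpy at ωB97M-V/def2-TZVP//B3LYP-D3(BJ)/def2-SVP in the gas phase.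

Now the saddle point itself. The optimised structure has N9-C2 at 2.09 Å at the transition state. The forecast of 2.15 Å for N9-C2 proved 0.06 Å too long, which counts as a hit. The second new bond stands at N5-C1 at 2.26 Å. The forecast of 2.30 Å for N5-C1 proved 0.04 Å too long, which counts as a hit. For scale, set beside these N5-C1 at 1.37 Å at the product end of the path and N9-C2 at 1.36 Å.

What does it cost each partner to reach the saddle point? The electronic distortion energy of partner B at B3LYP-D3(BJ)/def2-SVP in the gas phase, 8.3 kcal/mol, is smaller than that of partner A, 19.2 kcal/mol. Set against these costs is an electronic interaction energy of -19.7 kcal/mol between the two distorted partners at the transition state at B3LYP-D3(BJ)/def2-SVP in the gas phase. Which pair of frontier orbitals sits closer? The gap from the HOMO of partner A to the LUMO of partner B at B3LYP-D3(BJ)/def2-SVP, 7.9 eV, is larger than the gap from the HOMO of partner B to the LUMO of partner A at B3LYP-D3(BJ)/def2-SVP, 5.9 eV.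

One definition comes in here: by bond order is meant the Wiberg bond order in the IAO basis, by charge the IAO charge, at B3LYP-D3(BJ)/def2-SVP. How much charge crosses between the partners? Partner A has taken up 0.08 e of charge at the transition state, and partner B has given up 0.08 e of charge at the transition state.

How far have the two new bonds come? At the saddle point you find an N5-C1 bond order of 0.25 at the transition state and an N9-C2 bond order of 0.34. Within the azide and the alkyne, the calculation has an N7-N9 bond order of 2.10 and a C1-C2 bond order of 2.52. N5-C1 has made 20% of its change in bond order, and N9-C2 has made 25% of its change in bond order. The two forming bonds have made 23% of their change in bond order on average. The two forming bonds also come with a synchronicity of 0.88 at the transition state. The blind forecast that the transition state would be central does not hold: the saddle point is early.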